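`CC(C)(C)[S@:8]([CH2:9][CH:6]=[CH2:4])=[O:3]`

The sulfur atom S8 of the sulfoxide `[CH2:4]=[CH:6][CH2:9][S@:8](=[O:3])C(C)(C)C` bears three groups as drawn: a tert-butyl group, the oxygen O3 through a double bond, and an allyl chain attached through its methylene carbon C9. Next to C9 stands the carbon C6, which carries one hydrogen and is doubly bonded to the terminal methylene carbon C4. The reaction as drawn is `CC(C)(C)[S@:8]([CH2:9][CH:6]=[CH2:4])=[O:3]>>CC(C)(C)[S:8][O:3][CH2:4][CH:6]=[CH2:9]`. The step drawn here, read from left to right, is a [2,3]-sigmatropic rearrangement of an allylic sulfoxide or selenoxide (the Mislow-Evans type). The reacting atoms are S8, O3, C9, C6 and C4, and they lie in an open chain that runs from O3 through S8 and C9 to C6 and ends at C4. In the reactant, O3 has S8 as its sole bonded neighbour, while C4 and C9 each carry two hydrogens. The tert-butyl group stands on S8, and its three methyl groups lie outside the bonds that change. The step joins the two ends of the chain: the new bond C4-O3 forms, and C9-S8 breaks. Within the three-carbon unit, C6-C9 rises to a double bond and C4-C6 drops to a single bond. S8-O3 also drops to a single bond. At the saddle point, the five reacting atoms form a ring. In the product `[CH2:9]=[CH:6][CH2:4][O:3][S:8]C(C)(C)C`, O3 bridges S8 and C4: S8 now carries only the tert-butyl group and O3, C4 is an oxygen-bearing methylene carbon, and C9 is the terminal methylene carbon of the double bond. Electronic energies in the gas phase, barriers from the reactant at its lowest located minimum; both levels on geometries from B3LYP-D3(BJ)/def2-SVP. 14.2 kcal/mol at B3LYP-D3(BJ)/def2-SVP, 20.6 kcal/mol at B3LYP-D3(BJ)/def2-TZVP: this step's barrier moves by +6.4 kcal/mol between the two. Among the 99 steps of its class computed alike the median move is +5.9 kcal/mol; between +2.4 kcal/mol and +7.2 kcal/mol lie eight of ten: this step lies inside that span. A next step of this class computed alike: its barrier at B3LYP-D3(BJ)/def2-SVP plus the class's median, give or take 3.5 kcal/mol, is what to expect at B3LYP-D3(BJ)/def2-TZVP: it held in eight of ten or more of these steps. For this step too the sum came within the allowance: 20.1 kcal/mol, 0.5 kcal/mol from its barrier at B3LYP-D3(BJ)/def2-TZVP; taken as it is, the barrier at B3LYP-D3(BJ)/def2-SVP misses that at B3LYP-D3(BJ)/def2-TZVP by 6.4 kcal/mol; this step is one of the 99 steps counted.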